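`CC1(C)C[C@H:5]2[C:4](=O)[O:3][C@@H:9]1[CH:6]=[CH:2]2>>O=[C:4]=[O:3].CC1(C)C[CH:5]=[CH:2][CH:6]=[CH:9]1`

`CS[C@]1(C)C[C@H:5]2[C:4](=O)[O:3][C@@H:9]1[CH:6]=[CH:2]2>>O=[C:4]=[O:3].CS[C@]1(C)C[CH:5]=[CH:2][CH:6]=[CH:9]1`

The two reactions drawn here belong to one class: read from left to right, each is a retro-Diels-Alder loss of carbon dioxide from the bicyclic adduct of a 2-pyrone and an alkene.

The methyl member and the methylthio member differ at one place: a quaternary ring carbon that bears two methyl groups in the methyl member bears one methyl group and one methylthio group in the methylthio member, with sulfur attached directly to that carbon. The rest of the drawing is common to both. Each reactant is a bridged bicyclic lactone whose bridgehead carbons are C5 and C9. Three bridges link these two atoms: the ester unit with C4 and O3, the alkene unit with C2 and C6, and a saturated two-carbon bridge in which a methylene group is bonded to C5 and the quaternary carbon to C9. In both reactions, C5-C4 and C9-O3 break, and no new connection between atoms is made. C5-C2 and C6-C9 rise to double bonds, C2-C6 drops to a single bond, and O3-C4 rises to a double bond. The changed group therefore stands next to C9, an atom that loses a bond, and the carbon bearing it keeps all four of its bonds. The products are carbon dioxide and a six-membered carbocycle with two conjugated double bonds, which retains the quaternary carbon and its groups.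

The zero of both barriers is the reactant at its lowest located minimum; one set of geometries, from the gas phase, serves both media; the barriers are given in electronic energy, all of them at B3LYP-D3(BJ)/def2-SVP; no lower barrier is named where the two lie within 1.0 kcal/mol.

In the gas phase, the methyl member has a barrier of 32.1 kcal/mol and the methylthio member one of 28.4 kcal/mol: the two lie 3.7 kcal/mol apart, and the methylthio member has the lower barrier.

The methyl member's barrier stands at 30.0 kcal/mol and the methylthio member's at 25.8 kcal/mol in a conductor-like polarizable continuum model of acetonitrile, a gap of 4.2 kcal/mol with the methylthio member as the lower.

The barriers move by -2.1 kcal/mol for the methyl member and by -2.6 kcal/mol for the methylthio member between the gas phase and the conductor-like model of acetonitrile; the gap, the methylthio member's barrier less the methyl member's, goes from -3.7 kcal/mol to -4.2 kcal/mol: a move of 0.5 kcal/mol.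

Across 115 counted pairs of 117 reactions in this class, a barrier's move has a median size of 2.1 kcal/mol, a gap's move one of 0.3 kcal/mol, and eight of ten gaps move by no more than 0.5 kcal/mol; 26 of the pairs have a gap that is called in the gas phase: in the conductor-like model of acetonitrile the order is kept in 23 of these, turned round in none and too close to call in 3; the class's count takes in this pair too.

Should a further pair of this class come up, the gap in the conductor-like model of acetonitrile is usually found within 0.5 kcal/mol of the gap in the gas phase; against a gap's 0.3 kcal/mol, a barrier's own median move is 2.1 kcal/mol: twice as much or more; these numbers are on the change of medium alone, not on how true the continuum model is.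

Worked on this pair: a move of 0.5 kcal/mol, within the allowance of 0.5 kcal/mol; and the order stands: the lower barrier is the methylthio member's in the gas phase and in the conductor-like model of acetonitrile.

How often such an estimate holds was counted on some computed cases of the class; for further cases it may hold less often.

With the geometries unchanged, a better level, ωB97M-V/def2-TZVP, gives gas-phase barriers of 39.1 kcal/mol for the methyl member and 36.2 kcal/mol for the methylthio member.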